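In `C[C@:4]1(c2ncco2)[CH:6]=[CH:5][O:9]1>>C/[C:4](c1ncco1)=[CH:6]/[CH:5]=[O:9]`, C4 carries a methyl group and an oxazole ring, the latter joined through the carbon that stands between its nitrogen and its oxygen. C4 is also bonded to O9 and to C6. C5 and C6 each bear one hydrogen. The small ring of the reactant has four atoms: C4, C6, C5 and O9.

Set the two sides next to each other. O9-C4 breaks, and the small ring is open. O9-C5 rises to a double bond, C6-C4 rises to a double bond, and C5-C6 drops to a single bond. The product is an open chain with an aldehyde at C5, and the methyl group and the oxazole ring stay on C4. The step drawn here, read from left to right, is a four-electron ring opening of a 2H-oxete.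

Where do the structures behind the energies come from? The saddle point and the minima on both sides were optimised at B3LYP-D3(BJ)/def2-SVP, and every other level named here is a single point on those geometries. For the energies, what follows is electronic energy at B3LYP-D3(BJ)/def2-SVP in the gas phase wherever nothing else is named, with each barrier counted from the reactant at its lowest located minimum. How high is the barrier at the geometry's own level? The calculation finds a 19.6 kcal/mol barrier in electronic energy above the reactant at its lowest located minimum at B3LYP-D3(BJ)/def2-SVP in the gas phase.

What do the other levels give for this same saddle point? The first single point yields a 20.3 kcal/mol barrier in electronic energy above the reactant at its lowest located minimum at B3LYP/def2-SVP//B3LYP-D3(BJ)/def2-SVP in the gas phase. The next one brings a 22.3 kcal/mol barrier in electronic energy above the reactant at its lowest located minimum at PBE0-D3(BJ)/def2-TZVP//B3LYP-D3(BJ)/def2-SVP in the gas phase. The remaining one returns a 29.2 kcal/mol barrier in electronic energy above the reactant at its lowest located minimum at M06-2X/6-31G(d)//B3LYP-D3(BJ)/def2-SVP in the gas phase.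

Now the other end of the step: what separates the product from the reactant, level by level? The optimised structures yield a reaction energy in electronic energy between the separate, relaxed molecules of the two sides at B3LYP-D3(BJ)/def2-SVP in the gas phase that comes to -31.4 kcal/mol. The first single point has a reaction energy in electronic energy between the separate, relaxed molecules of the two sides at B3LYP/def2-SVP//B3LYP-D3(BJ)/def2-SVP in the gas phase that comes to -31.3 kcal/mol. The next one comes with a reaction energy in electronic energy between the separate, relaxed molecules of the two sides at PBE0-D3(BJ)/def2-TZVP//B3LYP-D3(BJ)/def2-SVP in the gas phase that comes to -26.9 kcal/mol. The remaining one carries a reaction energy in electronic energy between the separate, relaxed molecules of the two sides at M06-2X/6-31G(d)//B3LYP-D3(BJ)/def2-SVP in the gas phase that comes to -25.6 kcal/mol.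

How far does each barrier stand from the one at the geometry's own level? At B3LYP-D3(BJ)/def2-SVP, in electronic energy, the D3(BJ) dispersion term moves the barrier, counted from the reactant at its lowest located minimum, by 0.6 kcal/mol, which counts as about the same. Then, in electronic energy in the gas phase, the change from B3LYP-D3(BJ)/def2-SVP to PBE0-D3(BJ)/def2-TZVP//B3LYP-D3(BJ)/def2-SVP raises the barrier, counted from the reactant at its lowest located minimum, by 2.7 kcal/mol. And then, in electronic energy in the gas phase, the change from B3LYP-D3(BJ)/def2-SVP to M06-2X/6-31G(d)//B3LYP-D3(BJ)/def2-SVP raises the barrier, counted from the reactant at its lowest located minimum, by 9.6 kcal/mol.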